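`CC/[CH:7]=[N+:4](/C)[O-:9].C[Se][CH:5]=[CH2:2]>>CC[C@@H:7]1[N:4](C)[O:9][C@@H:5]([Se]C)[CH2:2]1`

`CC/[CH:7]=[N+:4](/C)[O-:9].FC(F)(F)[CH:5]=[CH2:2]>>CC[C@@H:7]1[N:4](C)[O:9][C@@H:5](C(F)(F)F)[CH2:2]1`

Read from left to right, both reactions drawn here are of one class: each is a 1,3-dipolar cycloaddition of a nitrone to an alkene.

In both the methylseleno member and the trifluoromethyl member, the dipole is one and the same nitrone. Its carbon C7 carries an ethyl group and a hydrogen and is double-bonded to N4. N4 bears a methyl group and the formal positive charge, and O9, single-bonded to N4, holds the formal negative charge. The partner in each member is a monosubstituted alkene, with C2 as its unsubstituted methylene end and C5 as the carbon that bears the substituent. Two bonds form: C7-C2 and O9-C5. The C7-N4 double bond drops to a single bond, and the C2-C5 double bond drops to a single bond. No atom leaves either molecule, and the formal charges are gone from the drawn product. The one group that is changed stands on C5, an atom that gains a bond. In the methylseleno member it is a selenium bound to C5 and to a methyl carbon; in the trifluoromethyl member it is a carbon bound to C5 and to three fluorines. Each product is a neutral saturated ring of five atoms, running O9, N4, C7, C2, C5, with the ethyl group on C7, the methyl group on N4 and the changed group on C5.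

Electronic energy and the gas phase apply to every barrier here; both members' barriers are counted from the separated molecules; no structure is optimised anew for either level: the geometries are those of B3LYP-D3(BJ)/def2-SVP; which barrier is the lower is said only for gaps over 1.0 kcal/mol. Each member's transition state is the endo one; the exo paths are not compared here.

At B3LYP-D3(BJ)/def2-SVP the calculation gives 7.6 kcal/mol for the methylseleno member and 5.7 kcal/mol for the trifluoromethyl member: the two lie 1.9 kcal/mol apart, and the trifluoromethyl member has the lower barrier.

The methylseleno member's barrier stands at 13.4 kcal/mol and the trifluoromethyl member's at 12.2 kcal/mol at B3LYP-D3(BJ)/def2-TZVP, a gap of 1.2 kcal/mol with the trifluoromethyl member as the lower.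

The barriers move by +5.8 kcal/mol for the methylseleno member and by +6.5 kcal/mol for the trifluoromethyl member between B3LYP-D3(BJ)/def2-SVP and B3LYP-D3(BJ)/def2-TZVP; the gap between the two, counted as the trifluoromethyl member's barrier less the methylseleno member's, changes from -1.9 kcal/mol to -1.2 kcal/mol, by 0.7 kcal/mol.

Among 348 counted pairs that 443 reactions of the class form, the median size of a barrier's move is 5.6 kcal/mol, that of a gap's move 0.5 kcal/mol; 1.0 kcal/mol or less is the move of eight gaps in ten; of the 252 pairs whose gap is called at B3LYP-D3(BJ)/def2-SVP, the order at B3LYP-D3(BJ)/def2-TZVP is the same in 223, the reverse in 2 and too close to call in 27; this pair is among those counted.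

With a further pair of the class in view, the estimate of the gap at B3LYP-D3(BJ)/def2-TZVP is the gap at B3LYP-D3(BJ)/def2-SVP, to within 1.0 kcal/mol in eight cases of ten; a barrier by itself moves by 5.6 kcal/mol in the median, at least twice as far as a gap (0.5 kcal/mol); these numbers are on the change of level alone, not on how true either level is.

Worked on this pair: a move of 0.7 kcal/mol, within the allowance of 1.0 kcal/mol; the pair's order holds: the trifluoromethyl member has the lower barrier at B3LYP-D3(BJ)/def2-SVP and at B3LYP-D3(BJ)/def2-TZVP.

How often such an estimate holds was counted on some computed cases of the class; for further cases it may hold less often.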